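A: Four bonds have to change in `CO[C:9]1=[N:6][C@@H:2](c2ccc(Br)cc2)[CH2:1]1>>CO[C:9](/[N:6]=[CH:2]\c1ccc(Br)cc1)=[CH2:1]`: C1-C2 breaks, C1-C9 rises to a double bond, N6-C2 rises to a double bond, and C9-N6 drops to a single bond.

B: What does that do to the ring?

A: C1, C2, N6 and C9 make a four-membered ring in the reactant, and losing C1-C2 opens it to a chain. The methoxy group stays on C9 and the bromophenyl group stays on C2.

B: Give it its class.

A: As drawn, from left to right, this step is a four-electron ring opening of a 1-azetine.

B: Where do the structures come from?

A: The saddle point and the minima on both sides were optimised at B3LYP-D3(BJ)/def2-SVP. Every other level here is a single point on those geometries.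

B: Then two questions are open. How high is the barrier at the geometries' own level? And what do the single points give for that same saddle point?

A: Unless something else is named, an energy here is an electronic energy at B3LYP-D3(BJ)/def2-SVP in the gas phase, and a barrier is counted from the reactant at its lowest located minimum. For this ring opening the calculation finds a barrier of 36.6 kcal/mol in electronic energy above the reactant at its lowest located minimum at B3LYP-D3(BJ)/def2-SVP in the gas phase.

B: What does B3LYP-D3(BJ)/6-31G(d) give on those geometries?

A: There the step has a barrier of 37.2 kcal/mol in electronic energy above the reactant at its lowest located minimum at B3LYP-D3(BJ)/6-31G(d)//B3LYP-D3(BJ)/def2-SVP in the gas phase.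

B: And PBE0-D3(BJ)/def2-TZVP?

A: That single point gives a barrier of 40.1 kcal/mol in electronic energy above the reactant at its lowest located minimum at PBE0-D3(BJ)/def2-TZVP//B3LYP-D3(BJ)/def2-SVP in the gas phase.

B: Now the two ends of the step. What separates the relaxed azetine from the open chain?

A: The step comes with a reaction energy of 2.4 kcal/mol in electronic energy between the separate, relaxed molecules of the two sides at B3LYP-D3(BJ)/def2-SVP in the gas phase. The next single point gives a reaction energy of 3.8 kcal/mol in electronic energy between the separate, relaxed molecules of the two sides at B3LYP-D3(BJ)/6-31G(d)//B3LYP-D3(BJ)/def2-SVP in the gas phase. The last one gives a reaction energy of 8.3 kcal/mol in electronic energy between the separate, relaxed molecules of the two sides at PBE0-D3(BJ)/def2-TZVP//B3LYP-D3(BJ)/def2-SVP in the gas phase.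

B: Back to the saddle point. How far does each single point stand from the barrier at the geometries' own level, taking them in the same order?

A: Set against B3LYP-D3(BJ)/def2-SVP, B3LYP-D3(BJ)/6-31G(d)//B3LYP-D3(BJ)/def2-SVP moves the barrier, counted from the reactant at its lowest located minimum, by 0.5 kcal/mol, which counts as about the same, both in electronic energy in the gas phase.

B: And the remaining one?

A: Set against B3LYP-D3(BJ)/def2-SVP, PBE0-D3(BJ)/def2-TZVP//B3LYP-D3(BJ)/def2-SVP raises the barrier, counted from the reactant at its lowest located minimum, by 3.4 kcal/mol, both in electronic energy in the gas phase.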